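Two reactions to keep straight: the cyano member, `C[C:8]([CH3:9])=[C:1](C)[CH-:5][N+:4]#[C:7]C#N>>C[C:8](=[CH2:9])/[C:1](C)=[CH:5]\[N:4]=[CH:7]\C#N`, and the 4-bromophenyl member, `C[C:8]([CH3:9])=[C:1](C)[CH-:5][N+:4]#[C:7]c1ccc(Br)cc1>>C[C:8](=[CH2:9])/[C:1](C)=[CH:5]\[N:4]=[CH:7]\c1ccc(Br)cc1`.

The two reactions drawn here belong to one class: read from left to right, each is a [1,6] shift of hydrogen from a methyl group, cis to the dipole on the far carbon of the vinyl group, to the nitrile carbon of a C-vinyl nitrile ylide, giving a 2-azatriene.

Single change between the two structures: the group on C7, a cyano group in the cyano member and a 4-bromophenyl group in the 4-bromophenyl member. Everything else in the drawings is identical. Each reactant is a nitrile ylide, neutral overall, with formal charges on two neighbouring atoms: minus on C5, plus on N4. N4 has a triple bond to C7, the nitrile carbon. C5 carries one hydrogen and the vinyl unit, C1 and C8, joined by a double bond. C1 has one methyl group. C8 has two, and C9 is the carbon of the one that reacts, with H9 among its three hydrogens.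

The bonds as drawn, for both members: H9-C7 forms and H9-C9 breaks. Along the chain, C9-C8 rises to a double bond, C8-C1 drops to a single bond and C1-C5 rises to a double bond. N4 ends with a double bond to C7, and both formal charges are gone. The changed group sits directly on C7, an atom that gains a bond, the one that receives H9. Each product is a neutral open chain from C9 to C7, with a methylene end at C9 and, on C7, the former H9 beside the group that differs.

The geometries come from B3LYP-D3(BJ)/def2-SVP for both kinds of energy, the harmonic frequencies from the same level; the numbers compared are barriers at B3LYP-D3(BJ)/def2-SVP in the gas phase; the two barriers have the same kind of zero: the reactant at its lowest located minimum; two barriers that lie 1.0 kcal/mol or less apart count as too close to call; the free energies are for 298.15 K, each molecule taken as an ideal gas at 1 atm.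

For the cyano member the barrier in electronic energy is 13.9 kcal/mol, for the 4-bromophenyl member it is 11.5 kcal/mol, a gap of 2.4 kcal/mol with the 4-bromophenyl member as the lower.

In free energy one finds a barrier of 13.5 kcal/mol for the cyano member and of 11.4 kcal/mol for the 4-bromophenyl member; between the two lies a gap of 2.1 kcal/mol, the 4-bromophenyl member being the lower.

Between electronic energy and free energy the two barriers move by -0.4 kcal/mol (the cyano member) and -0.1 kcal/mol (the 4-bromophenyl member); with its sign, as the 4-bromophenyl member's barrier less the cyano member's, the gap reads -2.4 kcal/mol and then -2.1 kcal/mol: a move of 0.3 kcal/mol.

Over 123 counted pairs, made of 113 reactions of this class, a single barrier moves by a median of 0.7 kcal/mol, the gap of a pair by a median of 0.3 kcal/mol, signs left aside; eight of ten gaps stay within 0.8 kcal/mol; of the 40 pairs whose gap is called in electronic energy, the order in free energy is the same in 30, the reverse in none and too close to call in 10; this pair is among those counted.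

Turning to a further pair of the class, the estimate of the gap in free energy is the gap in electronic energy, to within 0.8 kcal/mol in eight cases of ten; a single barrier is another matter: its median move, 0.7 kcal/mol, is at least twice the gap's, 0.3 kcal/mol; none of these numbers says how accurate the harmonic treatment is.

Here the gap moves by 0.3 kcal/mol, which is within the allowance of 0.8 kcal/mol; the 4-bromophenyl member has the lower barrier in electronic energy and in free energy alike: the order holds.

How often such an estimate holds was counted on some computed cases of the class; for further cases it may hold less often.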